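`CC/[CH:6]=[N+:2](/C)[CH2-:1].C[C:9]#[C:4]C(F)(F)F>>CC[C@H:6]1[N:2](C)[CH2:1][C:9](C)=[C:4]1C(F)(F)F`

`C=C/[CH:6]=[N+:2](/C)[CH2-:1].C[C:9]#[C:4]C(F)(F)F>>C=C[C@H:6]1[N:2](C)[CH2:1][C:9](C)=[C:4]1C(F)(F)F`

Taken from left to right as drawn, each of the two reactions is a 1,3-dipolar cycloaddition of an azomethine ylide to an alkyne.

The ethyl member and the vinyl member share one left-hand partner, the alkyne with C9 and C4 as its triple-bonded carbons, a methyl group on C9 and a trifluoromethyl group on C4. They also share one frame in the other left-hand partner: in the azomethine ylide, N2 bears a methyl group and a positive formal charge, and it is double-bonded to C6 and single-bonded to C1, a methylene end with a negative formal charge. On the right-hand side of each reaction stands one molecule with a five-membered ring of N2, C1, C9, C4 and C6. Two bonds are new there, C6-C4 and C1-C9. C6-N2 drops to a single bond, C4-C9 drops to a double bond, and the formal charges on N2 and C1 are gone. The one group that is changed sits on C6: an ethyl group in the ethyl member, a vinyl group in the vinyl member. On the left-hand side it is attached directly to C6, an atom of the C6-N2 double bond; on the right-hand side it is attached to the same atom, the ring carbon that carries the new C6-C4 bond.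

Right-hand side less left-hand side, taken between the separate, relaxed molecules of the two sides: that is either member's reaction energy; the reaction energies compared are electronic ones, for the gas phase; two reaction energies within 1.0 kcal/mol of each other are too close to call; otherwise the more negative one is named as the lower; the four numbers rest on the structures optimised at B3LYP-D3(BJ)/def2-SVP. Taken at B3LYP/def2-SVP, the reaction energy is -80.2 kcal/mol in the ethyl member's case and -72.4 kcal/mol in the vinyl member's; the two differ by 7.8 kcal/mol, with the ethyl member the lower. The ethyl member has a reaction energy of -89.7 kcal/mol at B3LYP-D3(BJ)/def2-SVP, the vinyl member one of -81.1 kcal/mol, so that the ethyl member lies 8.6 kcal/mol lower. On paper, the vinyl member's reaction forwards and the ethyl member's backwards add up to an exchange, whose energy is the vinyl member's reaction energy less the ethyl member's. As the level changes, the ethyl member's reaction energy shifts by -9.5 kcal/mol, the vinyl member's by -8.7 kcal/mol; the difference reads +7.8 kcal/mol at B3LYP/def2-SVP and +8.6 kcal/mol at B3LYP-D3(BJ)/def2-SVP and so changes by 0.8 kcal/mol. Within the class (876 counted pairs from 582 reactions), 0.6 kcal/mol is the median size of a difference's change, 7.5 kcal/mol that of a reaction energy's shift; in eight pairs out of ten the change is 1.2 kcal/mol or less; of 784 pairs with a lower member at B3LYP/def2-SVP, that member is still the lower at B3LYP-D3(BJ)/def2-SVP in 755, the other one in none, and the call is too close in 29; this pair is one of the pairs counted for the class. In the case of one more pair from this class, carry the difference at B3LYP/def2-SVP over unchanged; eight times out of ten the difference at B3LYP-D3(BJ)/def2-SVP lies within 1.2 kcal/mol of that; the lower member stays the lower in 755 of 784 pairs that can be ranked; for a single reaction energy the median shift is 7.5 kcal/mol: at least twice a difference's 0.6 kcal/mol; agreement between the two settings is counted; the accuracy of either level is a separate matter. For this pair the rule is off by 0.8 kcal/mol, a miss within the 1.2 kcal/mol that covers eight pairs in ten; and the ethyl member keeps the lower reaction energy from B3LYP/def2-SVP to B3LYP-D3(BJ)/def2-SVP.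

How often such an estimate holds was counted on some computed cases of the class; for further cases it may hold less often.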